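`C/[N+:9]([CH2-:1])=[CH:2]\C.C[C:7]#[C:8]CO>>C[N:9]1[CH2:1][C:8](CO)=[C:7](C)[C@H:2]1C`

`C/[N+:9]([CH2-:1])=[CH:2]\C.CO[C:8]#[C:7]C>>CO[C:8]1=[C:7](C)[C@H:2](C)[N:9](C)[CH2:1]1`

Taken from left to right as drawn, the one reaction is a 1,3-dipolar cycloaddition of an azomethine ylide to an alkyne and so is the other.

The hydroxymethyl member and the methoxy member share the same azomethine ylide on the left-hand side. In it, N9 bears a formal positive charge and a methyl group, C1 is a methylene carbon with a formal negative charge, and C2 carries a methyl group and is joined to N9 by a double bond. The second left-hand molecule in each member is an alkyne with a C7-C8 triple bond and a methyl group on C7. The right-hand side of each reaction is one molecule, a five-membered ring of N9, C1, C8, C7 and C2. This ring has two bonds that the left-hand side lacks, C2-C7 and C1-C8. The C2-N9 double bond drops to a single bond, the C7-C8 triple bond becomes a double bond, and the formal charges on N9 and C1 are gone. None of the bonds between labelled atoms breaks. The one changed group stands on C8, an atom whose bonds change, on both sides of each reaction. In the hydroxymethyl member it is a hydroxymethyl group, attached through its methylene carbon, with the oxygen two bonds from C8. In the methoxy member it is a methoxy group, attached through its oxygen, one bond from C8.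

Which member has the lower, that is the more negative, reaction energy is said only for differences above 1.0 kcal/mol; reactants and products keep the structures optimised at B3LYP-D3(BJ)/def2-SVP, where their harmonic frequencies are computed as well; one definition serves both members: right-hand side less left-hand side, taken between the separate, relaxed molecules of the two sides; the level B3LYP-D3(BJ)/def2-SVP and the gas phase are common to the four reaction energies; in the free energies the temperature is 298.15 K and each molecule is an ideal gas at 1 atm; both reactions join two molecules into one; the entropy lost with the free motion of two molecules enters only the free energy, with a plus sign. In electronic energy, -88.6 kcal/mol is computed as the reaction energy of the hydroxymethyl member, -94.9 kcal/mol as that of the methoxy member; the difference comes to 6.3 kcal/mol, and the lower value belongs to the methoxy member. The hydroxymethyl member has a reaction energy of -67.0 kcal/mol in free energy, the methoxy member one of -73.7 kcal/mol; the difference comes to 6.7 kcal/mol, and the lower value belongs to the methoxy member. Subtracting the hydroxymethyl member's reaction energy from the methoxy member's gives the energy of a formal exchange: the methoxy member's reaction forwards, the hydroxymethyl member's backwards. Between electronic energy and free energy the shifts in reaction energy are +21.6 kcal/mol for the hydroxymethyl member, +21.2 kcal/mol for the methoxy member; the difference reads -6.3 kcal/mol in electronic energy and -6.7 kcal/mol in free energy and so changes by 0.4 kcal/mol. From 374 reactions of this class 545 pairs were formed and counted: this change of the kind of energy shifts a reaction energy by 17.7 kcal/mol and the difference within a pair by 0.7 kcal/mol, median sizes; in eight pairs out of ten the difference changes by at most 1.6 kcal/mol; for the 468 pairs that can be ranked in electronic energy, the ranking in free energy is the same in 429, reversed in none and too close to call in 39; this pair is part of that count. Looking ahead to the next pair of this class, estimate the difference in free energy by the one in electronic energy; eight times out of ten the two lie within 1.6 kcal/mol; in 429 of the 468 ranked pairs the lower member stays the same; the 0.7 kcal/mol of a difference compares with 17.7 kcal/mol for a reaction energy on its own: at least double; agreement between the two settings is counted; the accuracy of the harmonic treatment is a separate matter. This pair's own difference changes by 0.4 kcal/mol between the two settings, within the rule's 1.6 kcal/mol; the ranking is the same both times: the methoxy member lies lower in electronic energy and in free energy.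

How often such an estimate holds was counted on some computed cases of the class; for further cases it may hold less often.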